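Notes to self, on this ring. The drawn step: `CN1[CH2:8][C:5](C(F)(F)F)=[C:2](C)[CH2:3]1>>Cn1[cH:8][c:5](C(F)(F)F)[c:2](C)[cH:3]1.[H][H]`. The nitrogen carries a methyl group and sits between C8 and C3. Each of these two ring carbons has two hydrogens, and the ones that leave are H8 on C8 and H3 on C3. C8 is joined to C5, which bears the trifluoromethyl group. C3 is joined to C2, which bears a methyl group. C5 and C2 share the ring double bond, so neither reacting carbon carries a substituent other than hydrogen, and both groups sit one atom away.

Reading across the arrow, H8-H3 forms, and H8-C8 and C3-H3 break. In the ring, C8-C5 and C2-C3 each rise to a double bond, and C5-C2 drops to a single bond. The step drawn here, read from left to right, is a loss of dihydrogen from a five-membered ring (a 1,4-elimination across the ring).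

Two questions from here: how high is the saddle point, and where does the path end? The forecaster reasoned that H8-C8 and C3-H3 had to stretch a long way before H8-H3 paid anything back. It expected the nitrogen lone pair to help slightly. It thought the trifluoromethyl group would pull charge from C8 and loosen H8-C8 a little. For the energy of the step, the forecaster reasoned that aromatization was the driving force. It mistakenly assumed that trading H8-C8 and C3-H3 for H8-H3 should roughly balance, though those C-H bonds together cost far more to break than the H-H bond returns; on that premise, the gain should then come from the aromatic ring. The trifluoromethyl group was expected to trim that gain slightly. It expected the step to run downhill.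

Now the energies. For everything below, what follows is electronic energy at ωB97M-V/def2-TZVP on geometries from B3LYP-D3(BJ)/def2-SVP in the gas phase wherever nothing else is named, with each barrier counted from the reactant at its lowest located minimum.

The climb comes out as a barrier in electronic energy above the reactant at its lowest located minimum at ωB97M-V/def2-TZVP//B3LYP-D3(BJ)/def2-SVP in the gas phase that comes to 48.4 kcal/mol. The blind forecast of 44.0 kcal/mol for the barrier in electronic energy above the reactant at its lowest located minimum at ωB97M-V/def2-TZVP//B3LYP-D3(BJ)/def2-SVP in the gas phase came out 4.4 kcal/mol too low.

Where does the count begin? One molecule goes in here, and the minimum at the reactant end of the path is a starting point of its own. Counted from there, the calculation has a barrier in electronic energy above the minimum at the reactant end of the path at ωB97M-V/def2-TZVP//B3LYP-D3(BJ)/def2-SVP in the gas phase that comes to 48.4 kcal/mol.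

Next, the same geometries under other levels. The barrier in electronic energy above the reactant at its lowest located minimum in the gas phase, always with the saddle point and the minima on both sides as optimised at B3LYP-D3(BJ)/def2-SVP, comes to 46.1 kcal/mol at B3LYP-D3(BJ)/def2-SVP, 46.9 kcal/mol at B3LYP-D3(BJ)/def2-TZVP, 50.7 kcal/mol at M06-2X/6-31G(d), 49.5 kcal/mol at M06-2X/def2-TZVP and 48.4 kcal/mol at ωB97M-V/def2-TZVP. Each of these can be set against the level that made the geometries. Staying with one functional, in electronic energy in the gas phase, the change from B3LYP-D3(BJ)/def2-SVP to B3LYP-D3(BJ)/def2-TZVP//B3LYP-D3(BJ)/def2-SVP moves the barrier, counted from the reactant at its lowest located minimum, by 0.8 kcal/mol, which counts as about the same. With a change of functional, in electronic energy in the gas phase, the change from B3LYP-D3(BJ)/def2-SVP to M06-2X/6-31G(d)//B3LYP-D3(BJ)/def2-SVP raises the barrier, counted from the reactant at its lowest located minimum, by 4.6 kcal/mol. The last of the three comparisons: in electronic energy in the gas phase, the change from B3LYP-D3(BJ)/def2-SVP to M06-2X/def2-TZVP//B3LYP-D3(BJ)/def2-SVP raises the barrier, counted from the reactant at its lowest located minimum, by 3.4 kcal/mol.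

Then the far end of the step. The path ends on a 3.9 kcal/mol reaction energy in electronic energy between the minima at the two ends of the path at ωB97M-V/def2-TZVP//B3LYP-D3(BJ)/def2-SVP in the gas phase. Next comes a 2.2 kcal/mol reaction energy in electronic energy between the minima at the two ends of the path at B3LYP-D3(BJ)/def2-SVP in the gas phase. The calculation also gives a 5.4 kcal/mol reaction energy in electronic energy between the separate, relaxed molecules of the two sides at ωB97M-V/def2-TZVP//B3LYP-D3(BJ)/def2-SVP in the gas phase. The blind forecast of -8.0 kcal/mol for the reaction energy in electronic energy between the separate, relaxed molecules of the two sides at ωB97M-V/def2-TZVP//B3LYP-D3(BJ)/def2-SVP in the gas phase came out 13.4 kcal/mol too low.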